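Put yourself where the forecaster stood. It could see the structures, the bonds that change, the level, the medium and what was asked; it could see no number of the calculation. Here is the reaction as drawn: `Fc1ccc([N:5]=[N+:7]=[N-:3])cc1.C[CH:8]=[CH2:4]>>C[C@H:8]1[N:5](c2ccc(F)cc2)[N:7]=[N:3][CH2:4]1`. The step drawn here, read from left to right, is a 1,3-dipolar cycloaddition of an azide to an alkene. Partner A is `[N-:3]=[N+:7]=[N:5]c1ccc(F)cc1`, which bears N3, N5 and N7, and partner B is `[CH2:4]=[CH:8]C`, which bears C4 and C8. Read the drawing with me. N5 carries the benzene ring with its fluorine, N7 is the middle nitrogen, and N3 is the terminal one. C8 bears the methyl group, and C4 is the methylene end. N5-C8 and N3-C4 are the new bonds, and a ring of five atoms closes.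

What would you guess from that alone? The forecaster reasoned that the barrier would be set by the distortion of the two partners and by the match of their frontier orbitals. It expected an unactivated alkene to be slow. It guessed a value for the barrier above the complex of the two partners. Now, what about the two new bonds? The forecaster thought that N3 would be the more electrophilic end of the azide. It reasoned that C4 would carry the largest coefficient of the filled alkene orbital. It expected N3-C4 to be the more advanced bond. The forecaster argued that N5-C8 would lag, since two substituted centers would match less well. It guessed a length for each forming bond at the transition state. The forecaster concluded that the transition state would be central along the path.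

So let us open the calculation. The path has a single stage. You find a single imaginary frequency of 370i cm-1 at the saddle point. What moves in that mode? Of the stretching of the two forming bonds in the imaginary mode, N3-C4 makes up 64%, and of the stretching of the two forming bonds in the imaginary mode, N5-C8 makes up 36%.

Now the geometry. The optimised structure has N3-C4 measuring 2.10 Å at the transition state. The forecast of 2.15 Å for N3-C4 was 0.05 Å too long, which counts as a hit. Across the ring, the other forming bond is N5-C8 measuring 2.21 Å. The forecast of 2.35 Å for N5-C8 was 0.14 Å too long, which counts as a hit.

What does it cost to reach that geometry? First the convention for everything that follows: energies are given in electronic energy at ωB97M-V/def2-TZVP//B3LYP-D3(BJ)/def2-SVP in the gas phase and a barrier is counted from the complex of the two partners, unless something else is named. The bill opens with 22.1 kcal/mol of electronic energy to distort partner A into its transition-state shape at B3LYP-D3(BJ)/def2-SVP in the gas phase. Next comes 6.7 kcal/mol of electronic energy to distort partner B into its transition-state shape at B3LYP-D3(BJ)/def2-SVP in the gas phase. Against these stands an electronic interaction energy of -16.0 kcal/mol between the two distorted partners at the transition state at B3LYP-D3(BJ)/def2-SVP in the gas phase. And the frontier orbitals? The gap from the HOMO of partner A to the LUMO of partner B at B3LYP-D3(BJ)/def2-SVP, 6.8 eV, is larger than the gap from the HOMO of partner B to the LUMO of partner A at B3LYP-D3(BJ)/def2-SVP, 5.8 eV.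

How high is the saddle point, then? The climb comes out as a 12.7 kcal/mol barrier above the separated molecules, in electronic energy at B3LYP-D3(BJ)/def2-SVP in the gas phase. The second figure for the climb is a 23.4 kcal/mol barrier above the complex of the two partners, in electronic energy at ωB97M-V/def2-TZVP//B3LYP-D3(BJ)/def2-SVP in the gas phase. The blind forecast of 21.0 kcal/mol for the barrier in electronic energy above the complex of the two partners at ωB97M-V/def2-TZVP//B3LYP-D3(BJ)/def2-SVP in the gas phase was 2.4 kcal/mol too low.

Where does the path end? It ends at the ring `C[C@@H:8]1[CH2:4][N:3]=[N:7][N:5]1c1ccc(F)cc1`, and the calculation reports a -26.5 kcal/mol reaction energy between the minima at the two ends of the path, in electronic energy at ωB97M-V/def2-TZVP//B3LYP-D3(BJ)/def2-SVP in the gas phase. The finished ring has N3-C4 measuring 1.48 Å at the product end of the path and N5-C8 measuring 1.47 Å.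

Now turn from energies to the bonds themselves. By bond order is meant the Wiberg bond order in the IAO basis, by charge the IAO charge, at B3LYP-D3(BJ)/def2-SVP. How far have the forming bonds come at the saddle point? You read N3-C4 with a bond order of 0.39 at the transition state and N5-C8 with a bond order of 0.29. Inside the partners, the same structure has N5-N7 with a bond order of 1.38, N3-N7 with a bond order of 2.08 and C8-C4 with a bond order of 1.54. N3-C4 has made 39% of its change in bond order, and N5-C8 has made 30% of its change in bond order. On average the two forming bonds stand at 35% of their change in bond order. The blind forecast that the transition state would be central does not hold: the saddle point is early.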